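Question: for the reaction `C[C:7]1(C)O[CH:2]1[CH:5]1[O:6][CH2:8]1>>C[C:7]1(C)O[CH:2]=[CH:5]1.[O:6]=[CH2:8]`, how high is the barrier, how long are C7-C2 and C5-C8 at the saddle point, and where between reactant and products does the transition state stand?

On seeing the structures, the forecaster pictured the monosubstituted epoxide giving up formaldehyde and leaving C5 with carbene-like character. The forecaster reasoned that this character would be quenched by the quaternary carbon C7 shifting from C2 to C5. Expelling formaldehyde in this manner was expected to be very costly. The forecaster argued that three sigma bonds would have to break in one closed-shell event with little assistance. It reasoned that the ring oxygen on C2, the two methyl groups on C7 and the opening of the small rings should help somewhat, and that the barrier would be very high even so. For the geometry, the forecaster thought that the carbon-oxygen bond C5-O6 would be the weaker and more polar one. It reasoned that C5-C8 should then be substantially stretched at the transition state, with formaldehyde largely formed. The shift of C7 was expected to be only partly done, with C7 bridging C2 and C5 and with C7-C2 lengthened from its epoxide value. The forecaster judged the transition state to be late overall, because it expected an uphill step and a formaldehyde fragment that would be mostly detached.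

The drawn structures say this much. The reactant `C[C:7]1(C)O[CH:2]1[CH:5]1[CH2:8][O:6]1` holds two three-membered rings joined through the bond between C2 and C5. The products are `C[C:7]1(C)[CH:5]=[CH:2]O1`, a four-membered ring, and `[CH2:8]=[O:6]`. Between the two pictures C7-C5 forms, while C7-C2, C5-C8 and C5-O6 each break. C2-C5 rises to a double bond, and C8-O6 rises to a double bond as well.

The RGD1 data set reports no path followed from this saddle point at a DFT level; it assigned the saddle point to this reaction with a trained classifier. The saddle point and the energies are the set's: electronic energies at B3LYP-D3/TZVP in the gas phase, each side as the set optimised it, each molecule on its own. Ours, at B3LYP-D3(BJ)/def2-SVP on the set's geometries, are the bond orders (Wiberg, IAO basis) and the IAO charges.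

The migrating carbon comes up for inspection at the saddle point. The optimised structure has C7-C2 measuring 1.82 Å at the transition state. On this length, the forecast of 1.75 Å for C7-C2 came out 0.07 Å too short, which counts as a hit. The new contact of the same carbon appears as C7-C5 measuring 1.99 Å, and the two bonds to C7 carry a bond order of 0.41 for C7-C2 and a bond order of 0.42 for C7-C5.

Next comes the ring that gives formaldehyde. The calculation finds C5-C8 measuring 1.58 Å. The forecast of 2.10 Å for C5-C8 came out 0.52 Å too long. Its partner in that ring shows up as C5-O6 measuring 2.12 Å. Between these two bonds, the bond order of C5-O6 at the transition state, 0.31, is smaller than that of C5-C8, 0.85. Expressed as shares of change, C5-O6 has made 67% of its change in bond order at the transition state, and C5-C8 has made 15% of its change in bond order. For the bonds at C7, C7-C2 has made 58% of its change in bond order, and C7-C5 has made 42% of its change in bond order. The two bonds that become double have a bond order of 1.24 for C2-C5 and a bond order of 1.21 for C8-O6.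

How far has the whole set of bonds come? Here on average the four forming and breaking bonds stand at 45% of their change in bond order. As to the place of the saddle point between the two sides, the blind forecast that the transition state would be late does not hold: this is a central transition state.

The energies remain. The computed balance of the two sides is a 7.8 kcal/mol reaction energy. The way back has a reverse barrier of 61.8 kcal/mol above the separate products. In the forward direction the calculation gives a barrier above the reactant that comes to 69.6 kcal/mol. For that height, the blind forecast of 88.0 kcal/mol for the barrier came out 18.4 kcal/mol too high.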